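Take the step as drawn, `Clc1cccc([C:5]2=[CH:1][CH:8]=[CH:6][C@H:4]2[SiH3:9])c1>>Clc1cccc([C@@:5]2([SiH3:9])[CH:4]=[CH:6][CH:8]=[CH:1]2)c1`: the bond Si9-C5 has to form and the bond Si9-C4 has to break. What else has to change? In the reactant the five-membered ring carries the silyl group on C4 and the chlorophenyl group on the neighbouring ring atom, C5; in the product both groups stand on C5. C5-C1 drops to a single bond and C8-C6 drops to a single bond, and C4-C6 rises to a double bond and C1-C8 rises to a double bond. As drawn, from left to right, this step is a [1,5]-sigmatropic shift of a silyl group around a cyclopentadiene ring.

Any energy for this step needs a known origin, so where do the geometries come from? The saddle point and the minima on both sides were optimised at B3LYP-D3(BJ)/def2-SVP, and every other level here is a single point on those geometries. Unless something else is named, an energy here is an electronic energy at B3LYP-D3(BJ)/def2-SVP in the gas phase, and a barrier is counted from the reactant at its lowest located minimum. What does a change of level do to the barrier of this step? How high is that barrier at each level? And what becomes of the reaction energy?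

Begin with the shift to the earliest of the single-point levels. Going from B3LYP-D3(BJ)/def2-SVP to M06-2X/6-311+G(d,p)//B3LYP-D3(BJ)/def2-SVP, in electronic energy in the gas phase, lowers the barrier, counted from the reactant at its lowest located minimum, by 2.7 kcal/mol. The next level keeps that functional and changes the basis set. Going from B3LYP-D3(BJ)/def2-SVP to M06-2X/def2-TZVP//B3LYP-D3(BJ)/def2-SVP, in electronic energy in the gas phase, lowers the barrier, counted from the reactant at its lowest located minimum, by 3.2 kcal/mol. A different functional on that same basis set is the next case to check. Going from B3LYP-D3(BJ)/def2-SVP to PBE0-D3(BJ)/def2-TZVP//B3LYP-D3(BJ)/def2-SVP, in electronic energy in the gas phase, lowers the barrier, counted from the reactant at its lowest located minimum, by 3.2 kcal/mol. One more functional remains, on two basis sets. Going from B3LYP-D3(BJ)/def2-SVP to ωB97X-D/def2-SVP//B3LYP-D3(BJ)/def2-SVP, in electronic energy in the gas phase, moves the barrier, counted from the reactant at its lowest located minimum, by 0.6 kcal/mol, which counts as about the same. Its second basis set is the last case to check. Going from B3LYP-D3(BJ)/def2-SVP to ωB97X-D/def2-TZVP//B3LYP-D3(BJ)/def2-SVP, in electronic energy in the gas phase, lowers the barrier, counted from the reactant at its lowest located minimum, by 1.1 kcal/mol.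

A shift gives a difference, and the height itself is still to come. How high is the barrier at each level? In the calculation, the barrier in electronic energy above the reactant at its lowest located minimum in the gas phase, always with the saddle point and the minima on both sides as optimised at B3LYP-D3(BJ)/def2-SVP, comes to 17.2 kcal/mol at B3LYP-D3(BJ)/def2-SVP, 14.4 kcal/mol at M06-2X/6-311+G(d,p), 14.0 kcal/mol at M06-2X/def2-TZVP, 14.0 kcal/mol at PBE0-D3(BJ)/def2-TZVP, 16.6 kcal/mol at ωB97X-D/def2-SVP and 16.0 kcal/mol at ωB97X-D/def2-TZVP.

The reaction energy is the remaining question, and it is taken in the same order of levels. The geometry's own level gives a 7.6 kcal/mol reaction energy in electronic energy between the separate, relaxed molecules of the two sides at B3LYP-D3(BJ)/def2-SVP in the gas phase. The next two levels give a 5.7 kcal/mol reaction energy in electronic energy between the separate, relaxed molecules of the two sides at M06-2X/6-311+G(d,p)//B3LYP-D3(BJ)/def2-SVP in the gas phase, and a 6.1 kcal/mol reaction energy in electronic energy between the separate, relaxed molecules of the two sides at M06-2X/def2-TZVP//B3LYP-D3(BJ)/def2-SVP in the gas phase. The third single point brings a 7.0 kcal/mol reaction energy in electronic energy between the separate, relaxed molecules of the two sides at PBE0-D3(BJ)/def2-TZVP//B3LYP-D3(BJ)/def2-SVP in the gas phase. The last two single points give a 6.8 kcal/mol reaction energy in electronic energy between the separate, relaxed molecules of the two sides at ωB97X-D/def2-SVP//B3LYP-D3(BJ)/def2-SVP in the gas phase, and a 6.5 kcal/mol reaction energy in electronic energy between the separate, relaxed molecules of the two sides at ωB97X-D/def2-TZVP//B3LYP-D3(BJ)/def2-SVP in the gas phase.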